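`COC(=O)O[C@H]1C[C@@:6]2(C)[N:8]=[N:3][C@@H:2]1[N:9]=[N:1]2`

The reactant is a bicycle with two bridgehead carbons, C6 and C2. C6 carries a methyl group and has a methylene group as its ring neighbour. C2 carries a hydrogen, and its ring neighbour is the carbon that bears the methyl carbonate group. Two nitrogen bridges join the bridgeheads, one through N8 and N3, the other through N9 and N1, and each is drawn with a nitrogen-nitrogen double bond. The step in full is `COC(=O)O[C@H]1C[C@@:6]2(C)[N:8]=[N:3][C@@H:2]1[N:9]=[N:1]2>>COC(=O)O[C@H]1C[C:6](C)=[N:8][N:3]=[CH:2]1.[N:9]#[N:1]`.

Which bonds change? C6-N1 breaks and N9-C2 breaks, and N1 and N9 leave as dinitrogen. C6-N8 rises to a double bond, as does C2-N3, N1-N9 rises to a triple bond, and N3-N8 drops to a single bond. The remaining ring has six members and still carries the methyl group and the methyl carbonate group. The step drawn here, read from left to right, is a retro-Diels-Alder loss of dinitrogen from the bicyclic adduct of an azine and an alkene.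

Where do the structures come from? The saddle point and the minima on both sides were optimised at B3LYP-D3(BJ)/def2-SVP, and every other level below is a single point on those geometries. That leaves two open questions: how high is the barrier at each level, and how far does each number lie from that of the geometry's own level?

The barrier comes first. Unless something else is named, an energy here is an electronic energy at B3LYP-D3(BJ)/def2-SVP in the gas phase, and a barrier is counted from the reactant at its lowest located minimum. The step has a 9.5 kcal/mol barrier in electronic energy above the reactant at its lowest located minimum at B3LYP-D3(BJ)/def2-SVP in the gas phase. The next level shares that basis set, and it gives a 13.0 kcal/mol barrier in electronic energy above the reactant at its lowest located minimum at PBE0-D3(BJ)/def2-SVP//B3LYP-D3(BJ)/def2-SVP in the gas phase. Two levels with another basis set remain. One of them gives an 11.2 kcal/mol barrier in electronic energy above the reactant at its lowest located minimum at M06-2X/def2-TZVP//B3LYP-D3(BJ)/def2-SVP in the gas phase. The other comes to a 12.6 kcal/mol barrier in electronic energy above the reactant at its lowest located minimum at ωB97X-D/def2-TZVP//B3LYP-D3(BJ)/def2-SVP in the gas phase.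

What of the whole step, from the bicyclic reactant to the ring and dinitrogen? The geometry's own level has a reaction energy of -33.0 kcal/mol in electronic energy between the separate, relaxed molecules of the two sides at B3LYP-D3(BJ)/def2-SVP in the gas phase. The single point with the same basis set gives a reaction energy of -25.0 kcal/mol in electronic energy between the separate, relaxed molecules of the two sides at PBE0-D3(BJ)/def2-SVP//B3LYP-D3(BJ)/def2-SVP in the gas phase. The third level brings a reaction energy of -38.5 kcal/mol in electronic energy between the separate, relaxed molecules of the two sides at M06-2X/def2-TZVP//B3LYP-D3(BJ)/def2-SVP in the gas phase. The fourth yields a reaction energy of -36.9 kcal/mol in electronic energy between the separate, relaxed molecules of the two sides at ωB97X-D/def2-TZVP//B3LYP-D3(BJ)/def2-SVP in the gas phase.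

That leaves the distance of each barrier from the geometry's own level, taken in the same order. With the shared basis set, set against B3LYP-D3(BJ)/def2-SVP, PBE0-D3(BJ)/def2-SVP//B3LYP-D3(BJ)/def2-SVP raises the barrier, counted from the reactant at its lowest located minimum, by 3.5 kcal/mol, both in electronic energy in the gas phase. Turning to the other basis set, set against B3LYP-D3(BJ)/def2-SVP, M06-2X/def2-TZVP//B3LYP-D3(BJ)/def2-SVP raises the barrier, counted from the reactant at its lowest located minimum, by 1.7 kcal/mol, both in electronic energy in the gas phase. For the last level, set against B3LYP-D3(BJ)/def2-SVP, ωB97X-D/def2-TZVP//B3LYP-D3(BJ)/def2-SVP raises the barrier, counted from the reactant at its lowest located minimum, by 3.2 kcal/mol, both in electronic energy in the gas phase.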